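`CC(C)[C:3]#[C:6][CH2:9][O:7][S@:1](=O)c1ccccc1`

An isopropyl group sits on C3 and a phenyl ring on S1 in the reaction as drawn, `CC(C)[C:3]#[C:6][CH2:9][O:7][S@:1](=O)c1ccccc1>>CC(C)[C:3](=[C:6]=[CH2:9])[S@@:1](=O)(c1ccccc1)=[O:7]`. The step drawn here, read from left to right, is a [2,3] rearrangement of a propargyl sulfinate to an allenyl sulfone. In the reactant, C3 and C6 are the two carbons of an internal triple bond, and C6 is joined to the methylene carbon C9. The carbon of the isopropyl group bonded to C3 bears one hydrogen and two methyl groups. C9 holds two hydrogens and O7, and O7 links the carbon chain to S1. S1 is drawn as a stereocentre with three groups on it: O7, a doubly bonded oxygen and the phenyl ring. In the product, C3, C6 and C9 make up an allene with C9 as its methylene end, and S1 holds four groups: C3, the phenyl ring and two doubly bonded oxygens, one of them O7. The bond that forms is C3-S1, and the bond that breaks is C9-O7. C6-C9 rises to a double bond, and O7-S1 rises to a double bond. C3-C6, a triple bond in the reactant, is a double bond in the product. At the saddle point the reacting atoms form a ring of five atoms, made up of C3, C6, C9, O7 and S1. The level is B3LYP-D3(BJ)/def2-SVP throughout, and the kind of energy is electronic; a solvent model enters by single points alone, on the geometries optimised in the gas phase; each barrier stands above the reactant at its lowest located minimum. From the gas phase to a conductor-like polarizable continuum model of acetonitrile this step's barrier goes from 30.4 kcal/mol to 29.9 kcal/mol; the shift with the change of medium is -0.5 kcal/mol. With 79 steps of this class counted, the shift of the barrier has -1.9 kcal/mol as its median and -3.1 kcal/mol to -1.3 kcal/mol as the span of eight in ten; this step belongs to those counted and lies above that span. Where a further step of this class comes in, the barrier in the gas phase less 1.9 kcal/mol serves as the estimate of the one in the conductor-like model of acetonitrile; that estimate has a margin of 1.2 kcal/mol (so far does the span reach from its median); that margin is on the change of medium alone; with 1.2 kcal/mol of margin on 1.9 kcal/mol, eight cases of ten share the sign of the shift, while its size runs from -3.1 kcal/mol to -1.3 kcal/mol. On the present step 30.4 kcal/mol less 1.9 kcal/mol comes out at 28.5 kcal/mol; the calculation in the conductor-like model of acetonitrile gives 29.9 kcal/mol; the gap, 1.4 kcal/mol, lies outside the margin; had nothing been taken off, only 0.5 kcal/mol would lie between the two: this step is served better without the rule.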